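Every bond stays in place on both sides of this step, and the same drawing serves for start and end. Here it is: `c1(c[nH]cn1)CCCn1nnc([C@@H:4]([CH:3]2[CH2:7][CH2:6][CH2:1][CH2:2][CH2:5]2)C)c1`. I begin at the tail. A propyl chain joins a triazole nitrogen to an imidazole carbon, and none of those atoms belong to the moving part. The triazole also links to C4, and C4 carries a methyl group and joins C3. I walk the ring next: C3-C5-C2-C1-C6-C7. C5 and C7 flank C3, C2 and C6 come next along, and C1 sits across the ring from C3. That ring is my moving part. What happens here is a cyclohexane ring passing out of its chair. The two minima are a chair and a twist-boat. The energies and geometries come from the neural network potential OrbMol v2. C4 on C3 is axial in the starting chair. The path starts from this chair, which need not be the lower one.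

The forecaster started from the bare ring, with a tall half-chair-like crest on the way out of the chair and a twist-boat settling partway up. It then reasoned that C4, a branched carbon sitting axial on C3, pushed against the axial hydrogens on C2 and C6, and since energies counted from that strained chair, the whole profile had to drop. In the twist-boat, it judged, C3 could hold C4 sideways and relieve most of those contacts, though the methyl and the triazole still met flagpole-like hydrogens, which kept it from crediting the full relief to the end point. At the crest it pictured the ring flattening around part of its perimeter and the axial group tilting outward, which released a good share of the strain, while eclipsing near the branched C3 gave some back. That placed the barrier a little under the bare-ring crest. It treated the propyl imidazole tail as a distant spectator, adding only dispersion noise.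

I set that forecast beside the calculation now. The potential was fitted to ωB97M-V in def2-TZVPD. I follow the ring along the path first. At the saddle point the total pucker of the ring comes to 0.60 Å; it is 0.57 Å in the chair and 0.77 Å in the twist-boat. I turn to the energies after that. The zero is the starting minimum, with gas-phase electronic energy. The climb from the chair gives a barrier of 10.0 kcal/mol. The path was followed from a single initial conformer. On the barrier the forecaster said 9.5 kcal/mol, which is 0.5 kcal/mol too low. I read off a barrier of 4.3 kcal/mol for the way back. The end lies 5.7 kcal/mol above the start. The guess for the end minus the start, 3.9 kcal/mol, turned out 1.8 kcal/mol too low. The step stops before the other chair, which was not calculated.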